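`NC(=O)[C:3]1=[CH:4][CH2:7][CH2:5]1>>NC(=O)[C:3]([CH:4]=[CH2:7])=[CH2:5]`

`N#Cc1cccc([C:3]2=[CH:4][CH2:7][CH2:5]2)c1>>N#Cc1cccc([C:3]([CH:4]=[CH2:7])=[CH2:5])c1`

The pair shown is made of two reactions of a single class: each time, from left to right as drawn, an electrocyclic ring opening of a cyclobutene.

Common to the carbamoyl member and the 3-cyanophenyl member: the four labelled carbons C3, C4, C7 and C5, and the bond changes among them. On the left-hand side of each reaction stands a cyclobutene, a four-membered carbon ring running C3, C4, C7, C5 and back to C3, with its double bond between C3 and C4. On the right-hand side stands an open-chain diene, with C5 and C7 as its two methylene ends and C3 and C4 joined in the middle. The bond changes, once for both: C7-C5 breaks and the ring is gone. C7-C4 rises to a double bond, C3-C5 rises to a double bond, and C4-C3 drops to a single bond. The one change of group is on C3. In the carbamoyl member, a carbamoyl group is bound to C3 through its carbonyl carbon. In the 3-cyanophenyl member, a 3-cyanophenyl group is bound to C3 through a benzene ring carbon, with the cyano group further off, meta to that attachment. On both sides of each reaction the group sits on C3, an atom whose bonds change.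

One definition serves both members: right-hand side less left-hand side, taken between the reactant and the product, each at its lowest located minimum; the four numbers rest on the structures optimised at B3LYP-D3(BJ)/def2-SVP, on which the harmonic frequencies are computed at the same level; lower means further towards the negative; at 1.0 kcal/mol or less apart, two reaction energies are too close to call; the four reaction energies are computed at B3LYP-D3(BJ)/def2-SVP for the gas phase; the conditions behind a free energy are an ideal gas at 1 atm for each molecule, and 298.15 K.

In electronic energy the carbamoyl member shows a reaction energy of -8.2 kcal/mol, the 3-cyanophenyl member one of -5.9 kcal/mol: a difference of 2.3 kcal/mol, and the carbamoyl member lies lower.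

For the reaction energy in free energy the calculation returns -8.9 kcal/mol for the carbamoyl member and -6.9 kcal/mol for the 3-cyanophenyl member; the difference comes to 2.0 kcal/mol, and the lower value belongs to the carbamoyl member.

The difference, the 3-cyanophenyl member's reaction energy less the carbamoyl member's, is itself a reaction energy: that of a formal exchange, the 3-cyanophenyl member's reaction run forwards and the carbamoyl member's run backwards.

The carbamoyl member's reaction energy shifts by -0.7 kcal/mol between electronic energy and free energy; the 3-cyanophenyl member's shifts by -1.0 kcal/mol; the difference was +2.3 kcal/mol and becomes +2.0 kcal/mol: a change of 0.3 kcal/mol.

Within the class (177 counted pairs from 120 reactions), one reaction energy shifts by 1.2 kcal/mol and a pair's difference by 0.4 kcal/mol (median sizes); in eight pairs out of ten the difference changes by 0.7 kcal/mol at most; 114 pairs can be ranked in electronic energy, and in free energy the ranking is unchanged in 108, reversed in none and lost, as too close, in 6; this pair is one of the pairs counted for the class.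

If a pair is a new one of this class, the difference in electronic energy is kept as the estimate in free energy, with 0.7 kcal/mol either way covering eight cases out of ten; in 108 of the 114 ranked pairs the lower member stays the same; one reaction energy alone shifts by 1.2 kcal/mol in the median, at least double the 0.4 kcal/mol of a difference; the 0.7 kcal/mol reflects how the differences scatter, not how accurate the harmonic treatment is.

This pair's own difference changes by 0.3 kcal/mol between the two settings, within the rule's 0.7 kcal/mol; in electronic energy as in free energy, the lower reaction energy belongs to the carbamoyl member.

How often such an estimate holds was counted on some computed cases of the class; for further cases it may hold less often.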